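Question: what does the transition state of `O=[C:8]1[CH2:2][C@:1](c2ccccc2)(C2CCC2)[O:3]1>>O=[C:8]=[O:3].c1ccc([C:1](C2CCC2)=[CH2:2])cc1` look like, and how high is the barrier to it?

The forecaster judged at first sight that the ring should come apart unevenly. The step drawn here, read from left to right, is a loss of carbon dioxide from a beta-lactone ([2+2] cycloreversion to an alkene).

The reactant has a four-membered ring. Its atoms run C8, C2, C1, O3 and back to C8. C8 carries the carbonyl oxygen, C2 is a methylene carbon, and C1 bears a phenyl group and a cyclobutyl group. On the way to the products, C2-C8 and C1-O3 break. C2-C1 rises to a double bond and O3-C8 gains double-bond character.

The forecaster reasoned that the phenyl and cyclobutyl groups would stabilise charge or radical character at C1 as C1-O3 stretched. It expected that stretching to leave negative charge on the O3 and C8 unit and positive charge on C1. The forecaster argued that C2-C8 would give way only as that unit collapsed to carbon dioxide. It expected most of the geometric change to lie in C1-O3, with C2-C8 lengthened to a lesser degree. The forecaster thought that the small ring, the stability of carbon dioxide and the charge stabilisation at C1 should all bring the barrier down. It concluded that the transition state should be central because the carbon-oxygen cleavage would be essentially complete.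

Start with the two breaking ring bonds in the reactant, where the optimised structure has C2-C8 at 1.52 Å at the reactant end of the path and C1-O3 at 1.48 Å. The saddle point has a single imaginary frequency of 654i cm-1. At the methylene end of the ring, this structure has C2-C8 at 1.72 Å at the transition state. The forecast of 1.72 Å for C2-C8 was exactly right, which counts as a hit. At the opposite end, on the carbon bearing the phenyl group, stands C1-O3 at 2.25 Å. The forecast of 2.25 Å for C1-O3 was exactly right, which counts as a hit.

Lengths are one measure of progress, and bond orders are another. Here, by bond order is meant the Wiberg bond order in the IAO basis, by charge the IAO charge, at B3LYP-D3(BJ)/def2-SVP. The two breaking bonds appear in the calculation as C2-C8 with a bond order of 0.65 at the transition state and C1-O3 with a bond order of 0.14. The two remaining ring bonds appear as C2-C1 with a bond order of 1.19 and O3-C8 with a bond order of 1.48. Expressed as progress, C2-C8 has made 32% of its change in bond order, and C1-O3 has made 84% of its change in bond order. On average the two breaking bonds stand at 58% of their change in bond order.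

Next comes the place of the saddle point on the path. The blind forecast that the transition state would be central holds: the saddle point is central.

The overall form of the path can now be stated. The path has a single stage. Its saddle point is described by a synchronicity of 0.55 at the transition state. The motion along the imaginary mode offers a separate view of the two breaking bonds: C2-C8 makes up 66% of the stretching of the two breaking bonds in the imaginary mode, and C1-O3 makes up 34% of the stretching of the two breaking bonds in the imaginary mode.

The charges are best read atom by atom. The ring oxygen runs from O3 with a charge of -0.37 e at the reactant end of the path to O3 with a charge of -0.55 e at the transition state. The carbon bearing the phenyl group runs from C1 with a charge of 0.22 e at the reactant end of the path to C1 with a charge of 0.23 e at the transition state.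

The energies remain. For all of them, what follows is electronic energy at ωB97M-V/def2-TZVP on geometries from B3LYP-D3(BJ)/def2-SVP in the gas phase wherever nothing else is named, with each barrier counted from the minimum at the reactant end of the path. The balance of the whole step is a reaction energy of -10.9 kcal/mol in electronic energy between the minima at the two ends of the path at ωB97M-V/def2-TZVP//B3LYP-D3(BJ)/def2-SVP in the gas phase. Two continuum treatments of the surroundings give a pair of shifts. Going from the gas phase to a conductor-like polarizable continuum model of toluene at B3LYP-D3(BJ)/def2-SVP, in electronic energy, lowers the barrier, counted from the reactant at its lowest located minimum, by 3.3 kcal/mol. Going from the gas phase to a conductor-like polarizable continuum model of acetonitrile at B3LYP-D3(BJ)/def2-SVP, in electronic energy, lowers the barrier, counted from the reactant at its lowest located minimum, by 6.4 kcal/mol.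

Finally, the height of the barrier across the functionals. The barrier in electronic energy above the minimum at the reactant end of the path in the gas phase, always with the saddle point and the minima on both sides as optimised at B3LYP-D3(BJ)/def2-SVP, comes to 30.6 kcal/mol at B3LYP-D3(BJ)/def2-SVP, 26.6 kcal/mol at B3LYP-D3(BJ)/def2-TZVP, 36.0 kcal/mol at PBE0-D3(BJ)/def2-SVP, 39.2 kcal/mol at ωB97X-D/def2-SVP and 36.6 kcal/mol at ωB97M-V/def2-TZVP. The blind forecast of 31.0 kcal/mol for the barrier in electronic energy above the minimum at the reactant end of the path at ωB97M-V/def2-TZVP//B3LYP-D3(BJ)/def2-SVP in the gas phase was 5.6 kcal/mol too low.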